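`[H]\N=C(N)/[C:5](C)=[CH:3]/[N:1]=[CH:4]/C`

The bonds to look at are C5-N1 and C5-C3, in `[H]\N=C(N)/[C:5](C)=[CH:3]/[N:1]=[CH:4]/C>>[H]/N=C(/N)[C@:5]1(C)/[N+:1](=[CH:4]\C)[CH-:3]1`. The bonds that change in this step: a carbon-nitrogen bond forms and a carbon-carbon double bond becomes a single bond; the members of its class, steps that start from one molecule, drawn from a public data set and recomputed here, share this pattern. For the class it counts which bonds change and which of them share an atom, nothing else in the molecule; no member has more than 10 non-hydrogen atoms. The reactant is an open, uncharged chain in which C5, C3, N1 and C4 stand in that sequence. C5 carries a methyl group and an amidine group, whose carbon bears an amino nitrogen and an imine nitrogen with its hydrogen. C3 carries one hydrogen and is double-bonded to C5. N1 is bonded singly to C3 and doubly to C4, and C4 carries one hydrogen and a methyl group. N1 lies two bonds away from C5 along the chain, and the new bond joins these two atoms across C3. C5-N1 forms, and C5-C3 drops to a single bond. The product has a three-membered ring of C5, C3 and N1. C5 is now a saturated ring carbon with four different neighbours: the methyl group, the amidine carbon, C3 and N1. C3 bears its hydrogen and a formal negative charge. N1 bears a formal positive charge and, outside the ring, its double bond to C4. Counted from the minimum at the reactant end of the path: electronic energies, gas phase, geometries from B3LYP-D3(BJ)/def2-SVP throughout. 68.9 kcal/mol at B3LYP-D3(BJ)/def2-SVP, 72.7 kcal/mol at ωB97M-V/def2-TZVP: this step's barrier moves by +3.8 kcal/mol between the two. The class's own record, 96 steps computed alike: a median move of -0.5 kcal/mol, eight of ten from -3.4 kcal/mol to +2.8 kcal/mol: this step lies over the upper end of that span. -0.5 kcal/mol: so small is the class's median move between B3LYP-D3(BJ)/def2-SVP and ωB97M-V/def2-TZVP; for a next step of this class computed alike the allowance is what matters, 3.3 kcal/mol around the barrier at B3LYP-D3(BJ)/def2-SVP with the median added; eight of ten or more of the counted steps lay inside. If nothing is added, this step's barrier at B3LYP-D3(BJ)/def2-SVP is 3.8 kcal/mol off the one at ωB97M-V/def2-TZVP; the class's median added gives a sum of 68.4 kcal/mol, 4.3 kcal/mol away: outside the allowance; here the barrier at B3LYP-D3(BJ)/def2-SVP taken as it is lies nearer than the sum. This step is one of the 96 steps counted.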